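Four bonds change in `C[O:8][C:7](C)(C)[CH2:9][NH:2]N>>C[O:8][CH2:9][C:7](C)(C)[NH:2]N`: C7-N2 forms and C9-O8 forms, while C7-O8 breaks and C9-N2 breaks. Which other reactions change the same four bonds, and what can they tell about this one before its own saddle point is examined? The drawings set the scene. In the reactant `C[O:8][C:7](C)(C)[CH2:9][NH:2]N` the methoxy oxygen O8 sits on the quaternary carbon C7, which also carries two methyl groups, and the hydrazine nitrogen N2 sits on the neighbouring methylene carbon C9. In the product `C[O:8][CH2:9][C:7](C)(C)[NH:2]N` the two heteroatoms have changed places along the bond that joins C7 and C9. The reacting atoms N2, C7, O8 and C9 form a ring of four atoms at the transition state.

What makes a set of reactions comparable to this case? What makes these reactions one class: C7-N2 and C9-O8 form, and C7-O8 and C9-N2 break; one reactant molecule; the RGD1 data set, computed anew at B3LYP-D3(BJ)/def2-SVP. Nothing else is shared by rule. The numbers of the class are counted over the 52 reactions of this class from the RGD1 data set that we have computed anew, each with a path of our own that joins its two ends.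

The geometry comes before the energies. How widely do the two bonds to oxygen spread at the saddle points of that set? For the forming bond the range runs from a 10th-percentile C9-O8 length of 1.78 Å at the transition states of the class to a 90th-percentile C9-O8 length of 2.43 Å. For the breaking bond the corresponding marks are a 10th-percentile C7-O8 length of 1.88 Å and a 90th-percentile C7-O8 length of 2.44 Å.

From such statistics a length can be proposed for a case that has been held back. For the two bonds to nitrogen, the class card's estimate of 1.69 Å for C7-N2 at the transition state, made without this reaction, came out 0.03 Å too short, and the class card's estimate of 1.68 Å for C9-N2 at the transition state, made without this reaction, came out 0.10 Å too long. For the two bonds to oxygen, the class card's estimate of 2.27 Å for C9-O8 at the transition state, made without this reaction, came out 0.01 Å too short, and the class card's estimate of 2.32 Å for C7-O8 at the transition state, made without this reaction, came out 0.07 Å too short. The optimised saddle point of this reaction itself has lengths of 1.72 Å for C7-N2 and 2.28 Å for C9-O8 and 2.39 Å for C7-O8 and 1.58 Å for C9-N2 at the transition state. Of the two contacts to oxygen, C9-O8 at the transition state, 2.28 Å, is shorter than C7-O8, 2.39 Å.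

Lengths alone do not say how far a bond has changed, and a second measure is needed; the bond orders are of Wiberg's kind, in the IAO basis, at B3LYP-D3(BJ)/def2-SVP. Which of the four changes has gone furthest? By that measure, at the transition state, C7-O8 is further along than C7-N2, and C7-N2 is further along than C9-O8 at the transition state. On the nitrogen side, at the transition state, C9-N2 is less advanced than C7-N2. As to its place along the path, the saddle point is central.

Only now do the energies enter, and a convention has to be fixed for them: unless something else is named, an energy here is an electronic energy at ωB97M-V/def2-TZVP on geometries from B3LYP-D3(BJ)/def2-SVP in the gas phase, and a barrier is counted from the minimum at the reactant end of the path. The anchor drawn from the set is a median barrier of the class of 80.5 kcal/mol in electronic energy above the minimum at the reactant end of the path. This median is not the barrier of the present reaction. Beside it stands a median reaction energy of the class of 0.1 kcal/mol in electronic energy. How near does such a figure come when it is applied to the present case? Here the class card's estimate of 80.6 kcal/mol for the barrier in electronic energy above the minimum at the reactant end of the path at ωB97M-V/def2-TZVP//B3LYP-D3(BJ)/def2-SVP in the gas phase, made without this reaction, came out 0.9 kcal/mol too high. That figure is a statistic and not a calculation of this reaction. The reliability of the procedure across the set is described by a mean absolute error of 4.8 kcal/mol for the card's own estimate of the barrier in electronic energy (the median of the other members), each member left out in turn. Between the two isomers the computation finds a reaction energy of -1.2 kcal/mol in electronic energy between the minima at the two ends of the path at ωB97M-V/def2-TZVP//B3LYP-D3(BJ)/def2-SVP in the gas phase. For the exchange of O8 and N2 in this molecule, the path of its own yields a barrier of 79.7 kcal/mol in electronic energy above the minimum at the reactant end of the path at ωB97M-V/def2-TZVP//B3LYP-D3(BJ)/def2-SVP in the gas phase.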